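`C[C:8](=[O:9])[C:10](CC#N)=[C:3]=[O:6].FC(F)(F)[CH:5]=[O:2]>>C[C:8]1=[C:10](CC#N)[C:3](=[O:6])[O:2][C@@H:5](C(F)(F)F)[O:9]1`

`C[C:8](=[O:9])[C:10](CC#N)=[C:3]=[O:6].[CH2:5]=[O:2]>>C[C:8]1=[C:10](CC#N)[C:3](=[O:6])[O:2][CH2:5][O:9]1`

The two reactions shown share their class: either one, taken from left to right as drawn, is a [4+2] cycloaddition of an alpha-oxoketene with a carbonyl compound to a 1,3-dioxin-4-one.

The single change between the two reactions is one group on C5: the trifluoromethyl member has a trifluoromethyl group there, and the hydrogen member has a hydrogen atom. On the left-hand side of each reaction stand two molecules. One is the same in both members: a ketene, with C3 double-bonded to C10 and to O6, and with C10 carrying a cyanomethyl arm and an acetyl group, whose carbonyl is C8 and O9. The other is an aldehyde, with C5 double-bonded to O2. On the right-hand side stands one molecule, a six-membered ring that runs O9, C8, C10, C3, O2, C5 and closes back on O9.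

Two new bonds appear in both members: O9-C5 forms, and C3-O2 forms. C8-C10 rises to a double bond. Three double bonds of the left-hand side are gone: O9-C8 drops to a single bond, C10-C3 drops to a single bond, and C5-O2 drops to a single bond, so no pair of atoms comes apart. The changed group stands directly on C5, an atom whose bonds change, on both sides of the reaction: on the left-hand side on the aldehyde carbon bonded to O2, and on the right-hand side on the ring carbon between O2 and O9.

Reaction energies are ranked with their signs, the more negative being the lower, and not ranked at 1.0 kcal/mol or less apart; neither kind of energy has structures of its own: structures and harmonic frequencies are those of B3LYP-D3(BJ)/def2-SVP; either member's reaction energy is a difference between the separate, relaxed molecules of the two sides: right-hand side less left-hand side; neither the level nor the medium changes: each number is a reaction energy at B3LYP-D3(BJ)/def2-SVP in the gas phase; free energy is meant at 298.15 K, with each molecule as an ideal gas at 1 atm; two molecules end as one in both reactions: translation and rotation are given up for vibration, a loss of entropy that the free energy counts and the electronic energy does not.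

Taken in electronic energy, the reaction energy is -37.5 kcal/mol in the trifluoromethyl member's case and -39.1 kcal/mol in the hydrogen member's: a difference of 1.6 kcal/mol, and the hydrogen member lies lower.

The reaction energies in free energy are -17.1 kcal/mol (the trifluoromethyl member) and -18.9 kcal/mol (the hydrogen member); the hydrogen member's reaction energy is the lower of the two, by 1.8 kcal/mol.

Run the hydrogen member's reaction forwards and the trifluoromethyl member's backwards, on paper: the energy of that exchange is the hydrogen member's reaction energy less the trifluoromethyl member's.

The shifts from electronic energy to free energy are +20.4 kcal/mol (the trifluoromethyl member) and +20.2 kcal/mol (the hydrogen member); the difference between the two changes by 0.2 kcal/mol, from -1.6 kcal/mol to -1.8 kcal/mol.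

The count for this class covers 824 pairs built from 468 reactions: a reaction energy shifts by 19.7 kcal/mol in the median, a difference by 0.4 kcal/mol (sizes only); eight in ten differences change by 0.8 kcal/mol at most; ranking is possible in electronic energy for 551 pairs: in free energy the ranking comes out the same in 498, opposite in 3, too close to call in 50; this pair is part of that count.

Given a further pair from this class, the difference in free energy can be put equal to the one in electronic energy, a rule that is off by 0.8 kcal/mol or less eight times out of ten; of the 551 ranked pairs the ranking survives in 498; the 0.4 kcal/mol of a difference compares with 19.7 kcal/mol for a reaction energy on its own: at least double; whether the harmonic treatment is right in itself, these counts do not say.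

This pair's own difference changes by 0.2 kcal/mol between the two settings, within the rule's 0.8 kcal/mol; in electronic energy as in free energy, the lower reaction energy belongs to the hydrogen member.

How often such an estimate holds was counted on some computed cases of the class; for further cases it may hold less often.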